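The two paths share their starting structure, their product and every change of bond as drawn: `C[N+:8]([B-:5](F)(F)[CH2:1][C:2](c1ccncc1)=[CH2:7])=[CH2:9]>>C[N:8]([B:5](F)F)[CH2:9][CH2:7][C:2](c1ccncc1)=[CH2:1]`. The reactant, `C[N+:8]([B-:5](F)(F)[CH2:1][C:2](c1ccncc1)=[CH2:7])=[CH2:9]`, holds a formal positive charge on N8 and a formal negative charge on B5, and these two atoms are bonded to each other. B5 also carries two fluorines and the methylene carbon C1. C1 is bonded to C2, which bears the pyridine ring and a double bond to the terminal methylene C7. N8 carries a methyl group and a double bond to the methylene C9. The product, `C=C(CCN(C)B(F)F)c1ccncc1`, carries no formal charges.

Reading one structure against the other, C7-C9 forms and C1-B5 breaks. C7-C2 drops to a single bond, C2-C1 rises to a double bond, and N8-C9 drops to a single bond. The allyl unit, made up of C1, C2 and C7, is bonded to B5 through C1 at the start and to C9 through C7 at the end. B5 and N8 are bonded in both structures. The pyridine ring stays on C2, the methyl group stays on N8, and the fluorines stay on B5. In the reactant, C7 and C9 are joined only through the chain of C2, C1, B5 and N8. Counting round from C7 through that chain to C9 gives the six atoms of the ring in which the bonds form and break at the transition state.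

Nothing in these changes tells the two paths apart. They go by different names, and the names refer to shape: at the saddle point of the allyl shift over the chair, the six atoms lie roughly as in the chair form of cyclohexane, and at that of the allyl shift over the boat, roughly as in its boat form. The drawings fix the atoms and the bonds involved, and they carry no energy. For the comparison of the transition states, charges are IAO charges and bond orders are Wiberg bond orders in the IAO basis, at B3LYP-D3(BJ)/def2-SVP.

Three questions are open. How high does each saddle point lie above the shared reactant? Does the shape of the ring leave a mark on the energy of the reaction? And how far has each changing bond come at each transition state?

The heights of the two saddle points come up now. What follows is electronic energy at ωB97M-V/def2-TZVP on geometries from B3LYP-D3(BJ)/def2-SVP in the gas phase, with each barrier counted from the reactant at its lowest located minimum, wherever nothing else is named. For the two transition states, from the allyl shift over the chair path to the allyl shift over the boat path the barrier in electronic energy above the reactant at its lowest located minimum at ωB97M-V/def2-TZVP//B3LYP-D3(BJ)/def2-SVP in the gas phase goes up by 8.7 kcal/mol, from 8.8 kcal/mol to 17.5 kcal/mol. The allyl shift over the chair path is favoured over the allyl shift over the boat path, of the paths computed. A second pair of barriers stands beside these: the barrier in electronic energy above the reactant at its lowest located minimum at B3LYP-D3(BJ)/def2-SVP in the gas phase on the allyl shift over the boat path, 13.1 kcal/mol, is higher than that on the allyl shift over the chair path, 4.4 kcal/mol.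

Both paths end at one drawn product, so the reaction energy is the next quantity to check. The reaction energy in electronic energy between the reactant and the product, each at its lowest located minimum at ωB97M-V/def2-TZVP//B3LYP-D3(BJ)/def2-SVP in the gas phase on the allyl shift over the chair path, -23.9 kcal/mol, and that on the allyl shift over the boat path, -23.9 kcal/mol, are about the same.

That leaves the saddle points themselves. Across the two structures, the two paths are about the same in the share of its change in bond order that C7-C9 has made, the charge on C7, the charge on C1, the charge on B5 and the charge on C9, all at the transition state. The bond that is breaking has a question of its own: how far has C1-B5 come at each saddle point? The share of its change in bond order that C1-B5 has made at the transition state of the allyl shift over the chair path, 24%, is smaller than that at the transition state of the allyl shift over the boat path, 36%. Within the chair path, the forming bond and the breaking bond can also be set against each other. Which of C7-C9 and C1-B5 has come further there? C7-C9 is further along than C1-B5 at the transition state of the allyl shift over the chair path. Does the barrier in this pair go along with the share of its change that C1-B5 has made at the transition state? In this pair the lower barrier in electronic energy above the reactant at its lowest located minimum at ωB97M-V/def2-TZVP//B3LYP-D3(BJ)/def2-SVP in the gas phase goes with the smaller share of its change in bond order that C1-B5 has made at the transition state.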